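When `CO[C:4]([CH:5]=[CH2:8])=[CH2:7]` adds across the carbonyl of `N#Cc1cccc([CH:6]=[O:1])c1`, which end of the diene bonds to the aldehyde carbon?

Start with the drawings. In the diene, C4 carries the methoxy group and is double-bonded to C7, while C5 is double-bonded to C8. C7 and C8 are both methylene ends, so either can bond to C6 while the other bonds to O1. C6 is the aldehyde carbon, and it stands on a benzene ring that also carries a cyano group. Two orientations come out of this, named meta and para after the places of the methoxy group and the benzene ring on the new ring.

The meta orientation is drawn as `CO[C:4]([CH:5]=[CH2:8])=[CH2:7].N#Cc1cccc([CH:6]=[O:1])c1>>CO[C:4]1=[CH:5][CH2:8][O:1][C@@H:6](c2cccc(C#N)c2)[CH2:7]1`: C7-C6 and C8-O1 form. The para orientation is drawn as `CO[C:4]([CH:5]=[CH2:8])=[CH2:7].N#Cc1cccc([CH:6]=[O:1])c1>>CO[C:4]1=[CH:5][CH2:8][C@@H:6](c2cccc(C#N)c2)[O:1][CH2:7]1`: C8-C6 and C7-O1 form. Either way a six-membered ring closes with one oxygen in it, C4-C5 rises to a double bond, C7-C4 and C5-C8 drop to a single bond, and C6-O1 drops to a single bond. Each orientation comes in an exo and an endo form, and inside an orientation the two forms make the same bonds and differ by that name. That gives four paths: exo meta, endo meta, endo para and exo para.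

Which orientation has the lower barrier? And inside an orientation, does endo or exo have the lower one?

Go to the transition states, where the reacting atoms form a ring of six atoms on each of the four paths. For the progress of each bond, the bond orders are of Wiberg's kind, in the IAO basis, at B3LYP-D3(BJ)/def2-SVP. Begin with the meta orientation: the optimised structure has C7-C6 at 2.00 Å and C8-O1 at 2.04 Å at the transition state of the exo meta path, and on average the two forming bonds stand at 44% of their change in bond order. Its endo form has C7-C6 at 1.99 Å and C8-O1 at 2.05 Å at the transition state of the endo meta path, and on average the two forming bonds stand at 44% of their change in bond order. The para orientation pairs the atoms the other way, and its endo form has C8-C6 at 2.03 Å and C7-O1 at 1.98 Å at the transition state of the endo para path, and on average the two forming bonds stand at 45% of their change in bond order. Its exo form has C8-C6 at 2.07 Å and C7-O1 at 1.95 Å at the transition state of the exo para path, and on average the two forming bonds stand at 46% of their change in bond order.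

That settles the geometry, and the energies come next. For these, unless something else is named, barriers are counted from the separated molecules and given in electronic energy, in the gas phase, at ωB97M-V/def2-TZVP//B3LYP-D3(BJ)/def2-SVP. Across the four paths, in rising order of the barrier in electronic energy above the separated molecules at ωB97M-V/def2-TZVP//B3LYP-D3(BJ)/def2-SVP in the gas phase: the endo meta path, 20.3 kcal/mol; the exo meta path, 23.7 kcal/mol; the endo para path, 28.8 kcal/mol; the exo para path, 30.7 kcal/mol.

Inside the meta orientation, the barrier in electronic energy above the separated molecules at ωB97M-V/def2-TZVP//B3LYP-D3(BJ)/def2-SVP in the gas phase of the endo meta path lies 3.4 kcal/mol below that of the exo meta path. The endo meta path is favoured over the exo meta path, of the paths computed. Across the orientations, the barrier in electronic energy above the separated molecules at ωB97M-V/def2-TZVP//B3LYP-D3(BJ)/def2-SVP in the gas phase of the endo para path lies 8.5 kcal/mol above that of the endo meta path. The remaining pair comes out like this: the barrier in electronic energy above the separated molecules at ωB97M-V/def2-TZVP//B3LYP-D3(BJ)/def2-SVP in the gas phase of the exo para path lies 10.4 kcal/mol above that of the endo meta path.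

What about the products themselves? In rising order of the reaction energy in electronic energy between the separate, relaxed molecules of the two sides at ωB97M-V/def2-TZVP//B3LYP-D3(BJ)/def2-SVP in the gas phase: the endo meta path, -26.1 kcal/mol, and the exo meta path, -26.1 kcal/mol, and the endo para path, -25.3 kcal/mol, and the exo para path, -25.3 kcal/mol, about the same.

Back to the transition states: do the two new bonds come along evenly? In rising order of the synchronicity at the transition state: the exo meta path, 0.80, and the endo meta path, 0.81, about the same; the endo para path, 0.93, and the exo para path, 0.95, about the same. Bond by bond, at the transition state of the exo meta path, C8-O1 is less advanced than C7-C6, and at the transition state of the endo meta path, C8-O1 is less advanced than C7-C6. Among the para structures, C8-C6 and C7-O1 are about equally far along at the transition state of the exo para path.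

Where on the path do these saddle points sit? The transition state is central in all four paths.

Another set of barriers stands beside these: there is a barrier of 15.4 kcal/mol in electronic energy above the separated molecules at B3LYP-D3(BJ)/def2-SVP in the gas phase on the endo meta path, and a barrier of 19.1 kcal/mol in electronic energy above the separated molecules at B3LYP-D3(BJ)/def2-SVP in the gas phase on the exo meta path. The para counterparts are a barrier of 22.9 kcal/mol in electronic energy above the separated molecules at B3LYP-D3(BJ)/def2-SVP in the gas phase on the endo para path, and a barrier of 24.8 kcal/mol in electronic energy above the separated molecules at B3LYP-D3(BJ)/def2-SVP in the gas phase on the exo para path.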